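`COC(OC)/C(C)=[C:8]1/[CH2:1][C:7](=O)[O:5]1`

Groups at the reacting atoms, straight from the drawing: C8 is a ring carbon with a double bond to a carbon outside the ring, and that outer carbon bears a methyl group and a dimethoxymethyl group; C1 is a methylene carrying the ring's two hydrogens; C7 is a carbonyl carbon; O5 links C7 to C8. Reaction as drawn: `COC(OC)/C(C)=[C:8]1/[CH2:1][C:7](=O)[O:5]1>>COC(OC)C(C)=[C:8]=[O:5].O=[C:7]=[CH2:1]`. The step drawn here, read from left to right, is a [2+2] cycloreversion of a 4-alkylidene beta-lactone to two ketenes. The left side is one molecule, `COC(OC)/C(C)=[C:8]1/[CH2:1][C:7](=O)[O:5]1`, whose ring has four members, three carbons and one oxygen. The right side is two molecules. One is `COC(OC)C(C)=[C:8]=[O:5]`, the substituted ketene: C8 is its central carbon, doubly bonded to O5 and to the carbon with the methyl and dimethoxymethyl groups. The other is `[CH2:1]=[C:7]=O`, the unsubstituted ketene: C7 is its central carbon, doubly bonded to its carbonyl oxygen and to C1, a methylene end. Two bonds break, C1-C8 and C7-O5. No pair of atoms unbonded in the reactant is bonded on the product side. C1-C7 rises to a double bond, and O5-C8 rises to a double bond. All energies are electronic energies in the gas phase; the geometries come from B3LYP-D3(BJ)/def2-SVP and stay the same at both levels; a reaction energy is the difference between the separate, relaxed molecules of the two sides. At M06-2X/def2-TZVP this step's reaction energy is 29.0 kcal/mol; at ωB97M-V/def2-TZVP it is 30.4 kcal/mol, a shift of +1.4 kcal/mol. For this class (54 counted steps), shifts run from +0.9 kcal/mol to +2.4 kcal/mol in eight cases of ten, with a median of +1.3 kcal/mol; this step is among those counted and lies inside that span. As to a further step of the class, its reaction energy at M06-2X/def2-TZVP plus 1.3 kcal/mol stands for the one at ωB97M-V/def2-TZVP, allowing 1.1 kcal/mol (how far the span above reaches from its median); that margin is on the change of level alone. Applied to this step, the rule turns 29.0 kcal/mol into 30.3 kcal/mol (plus 1.3 kcal/mol), where ωB97M-V/def2-TZVP gives 30.4 kcal/mol, 0.1 kcal/mol away, inside the margin.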